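`C[C:4](=[O:7])[CH:6]=[C:8]=[O:3].CS[C:1]#[CH:2]`

Bonds to make, O7-C2 and C8-C1, and the reaction they belong to: `C[C:4](=[O:7])[CH:6]=[C:8]=[O:3].CS[C:1]#[CH:2]>>CS[c:1]1[c:8](=[O:3])[cH:6][c:4](C)[o:7][cH:2]1`. As drawn, from left to right, this step is a [4+2] cycloaddition of an alpha-oxoketene with an alkyne to a 4H-pyran-4-one.

Left side, two molecules. The alpha-oxoketene `C[C:4](=[O:7])[CH:6]=[C:8]=[O:3]` has C4 as its ketone carbon, with O7 double-bonded to it and a methyl group on it. C6 carries one hydrogen and links C4 to C8, the ketene carbon, which holds O3. The alkyne `[CH:2]#[C:1]SC` has a hydrogen on C2 and a methylthio group on C1.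

Right side, one molecule: the product `CS[c:1]1[cH:2][o:7][c:4](C)[cH:6][c:8]1=[O:3]` is a six-membered ring with one oxygen in it. Its ring atoms are O7, C4, C6 and C8 from the alpha-oxoketene and C1 and C2 from the alkyne. The new bonds put the methylthio-bearing C1 right beside the carbonyl carbon C8, and the hydrogen-bearing C2 beside the ring oxygen O7.

Nothing breaks as drawn. O7-C4 drops to a single bond, C4-C6 rises to a double bond and C6-C8 drops to a single bond. C2-C1, a triple bond in the alkyne, is drawn double in the product.

The energies are electronic, in the gas phase; the geometries come from B3LYP-D3(BJ)/def2-SVP and stay the same at both levels; by reaction energy is meant the difference between the separate, relaxed molecules of the two sides. This step's reaction energy reads -57.5 kcal/mol at B3LYP/def2-SVP and -64.3 kcal/mol at B3LYP-D3(BJ)/def2-SVP: the reaction energy shifts by -6.8 kcal/mol. For this class (277 counted steps), the median shift is -6.0 kcal/mol and eight of ten fall between -7.2 kcal/mol and -4.8 kcal/mol; this step, one of those counted, lies inside that span. On a further step of the class, take 6.0 kcal/mol off the value at B3LYP/def2-SVP, and the result estimates that step's reaction energy at B3LYP-D3(BJ)/def2-SVP, give or take 1.2 kcal/mol, that span's farthest reach from its median; the margin tells how well the one level can stand in for the other in this class, not how accurate either is. This step by the rule: -57.5 kcal/mol less 6.0 kcal/mol comes to -63.5 kcal/mol, against -64.3 kcal/mol at B3LYP-D3(BJ)/def2-SVP, a gap of 0.8 kcal/mol, inside the margin. This step's reaction energy is better taken from ωB97M-V/def2-TZVP, which on the same geometries gives -57.0 kcal/mol.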